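In the enone `[CH2:4]=[CH:6]C(=O)C(C)C` the reacting carbons C4 and C6 make up a vinyl group: C4 is an unsubstituted methylene end, and C6 is bonded directly to a ketone carbonyl whose other side bears an isopropyl group. The partner `C[C:3](=[O:10])[O:8][OH:9]` is a peracid in which O9 carries H9 and is joined through O8 to the acyl carbon C3. To reach `CC(C)C(=O)[C@@H:6]1[CH2:4][O:9]1` and `C[C:3](=[O:8])[OH:10]`, C4-O9 forms and C6-O9 forms, O9-O8 breaks, O9-H9 breaks, and H9-O10 forms. In the saddle point located, the ketone carbonyl is s-cis to the reacting C4-C6 double bond.

The forecaster reasoned that oxygen transfer from a peracid would go best to an alkene with electrons to spare. It thought that the conjugated ketone should make this alkene a reluctant partner, that the barrier should exceed that of a plain terminal alkene, and that the distant isopropyl group should give no help. For the reaction energy the forecaster argued that a weak oxygen-oxygen bond would be traded for two strong carbon-oxygen bonds. It expected the three-membered ring and the lost conjugation to take back only a small part.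

On conventions, what follows is electronic energy at ωB97M-V/def2-TZVP on geometries from B3LYP-D3(BJ)/def2-SVP in the gas phase wherever nothing else is named, with each barrier counted from the separated molecules. The calculation finds a barrier of 26.4 kcal/mol in electronic energy above the separated molecules at ωB97M-V/def2-TZVP//B3LYP-D3(BJ)/def2-SVP in the gas phase. The blind forecast of 23.0 kcal/mol for the barrier in electronic energy above the separated molecules at ωB97M-V/def2-TZVP//B3LYP-D3(BJ)/def2-SVP in the gas phase was 3.4 kcal/mol too low. Across the whole step the products lie at a reaction energy of -48.4 kcal/mol in electronic energy between the separate, relaxed molecules of the two sides at ωB97M-V/def2-TZVP//B3LYP-D3(BJ)/def2-SVP in the gas phase. As to that quantity, the blind forecast of -52.0 kcal/mol for the reaction energy in electronic energy between the separate, relaxed molecules of the two sides at ωB97M-V/def2-TZVP//B3LYP-D3(BJ)/def2-SVP in the gas phase was 3.6 kcal/mol too low.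

The same saddle point can be quoted in other kinds of energy. Zero-point energy is the vibrational energy that a molecule keeps even in its lowest state. With it included, going from electronic energy to electronic energy with zero-point energy at B3LYP-D3(BJ)/def2-SVP in the gas phase moves the barrier, counted from the separated molecules, by 0.1 kcal/mol, which counts as about the same. For the enthalpy, going from electronic energy to enthalpy at B3LYP-D3(BJ)/def2-SVP in the gas phase moves the barrier, counted from the separated molecules, by 0.3 kcal/mol, which counts as about the same. The free energy is another matter: going from electronic energy to free energy (harmonic, 1 atm) at B3LYP-D3(BJ)/def2-SVP in the gas phase raises the barrier, counted from the separated molecules, by 11.9 kcal/mol. Treating the low modes after Grimme, going from electronic energy to free energy (low modes after Grimme, 1 atm) at B3LYP-D3(BJ)/def2-SVP in the gas phase raises the barrier, counted from the separated molecules, by 12.9 kcal/mol. With the harmonic treatment at the other standard state the result is a barrier of 36.4 kcal/mol in free energy (harmonic, 1 M) above the separated molecules at ωB97M-V/def2-TZVP//B3LYP-D3(BJ)/def2-SVP in the gas phase.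

The remaining choice is the starting point of the count. The two partners form a complex, and from it the optimised structures give a barrier of 30.4 kcal/mol in electronic energy above the complex of the two partners at ωB97M-V/def2-TZVP//B3LYP-D3(BJ)/def2-SVP in the gas phase. At the level of the geometries, counted from the complex of the two partners the barrier in electronic energy at B3LYP-D3(BJ)/def2-SVP in the gas phase is 6.7 kcal/mol higher than counted from the separated molecules. The depth of the complex is no sharp number here: in a double-zeta basis close partners borrow each other's basis functions, and that lowers both the complex and the transition state by a few kcal/mol against the separated molecules.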